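In `C[C-:4](C)[N+:2]#[CH:8].CCN(C)[C:5]#[N:1]>>CCN(C)[C:5]1=[N:1][C:4](C)(C)[N:2]=[CH:8]1`, two methyl groups sit on C4, which bears the formal negative charge, and a single hydrogen sits on C8. Between them stands N2, with the formal positive charge, bonded to C4 on one side and triple-bonded to C8 on the other. The three atoms C4, N2 and C8 thus form a chain, with C4 and C8 at its two ends. In the other molecule, C5 carries a nitrogen that bears one methyl group and one ethyl group, and C5 is triple-bonded to N1, which carries no group at all.

The step drawn here, read from left to right, is a 1,3-dipolar cycloaddition of a nitrile ylide to a cyano group.

Two bonds form, C8-C5 and C4-N1. Each end of the chain takes a partner atom: C8 takes C5, and C4 takes N1. C5-N1 and N2-C8, both triple on the left of the arrow, stand double on the right. The drawn product holds a five-membered ring. C4 keeps its two methyl groups there, C5 keeps its amine nitrogen, and C8 keeps its hydrogen.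

The drawing leaves several things open: where the transition state stands, how high it is, what kind of transition state it is, and what the new bonds look like on the way. Two conventions apply to the numbers that answer these questions. Unless the sentence names something else, read every energy as electronic energy at B3LYP-D3(BJ)/def2-SVP in the gas phase and every barrier as measured from the complex of the two partners. By bond order is meant the Wiberg bond order in the IAO basis, by charge the IAO charge.

Where on the path does the transition state lie? The transition state lies at 32% of the stretch of the path in which the bonds change. The atoms to look at there are C8 and C5, and C4 and N1. 32% into the stretch of the path in which the bonds change, the electronic energy at B3LYP-D3(BJ)/def2-SVP in the gas phase stands at 10.3 kcal/mol above the complex of the two partners; C8-C5 is 2.34 Å long (bond order 0.24), C4-N1 is 2.37 Å long (0.16).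

How high is the barrier? The calculation gives a 10.3 kcal/mol barrier at B3LYP-D3(BJ)/def2-SVP in the gas phase, in electronic energy, above the complex of the two partners. Beside it stands a 10.7 kcal/mol barrier at ωB97M-V/def2-TZVP//B3LYP-D3(BJ)/def2-SVP in the gas phase, in electronic energy, above the complex of the two partners.

Is this transition state early or late? Early or late is judged here by the bond orders: on average the two forming bonds have come 20% of their way at the transition state (early under 40%, late over 60%), which makes it early; the place on the way, in per cent of the stretch, is a second measure.

Along the path the bonds change in one stage. The same four atoms, C8, C5, C4 and N1, are the ones to follow from here. How long are C8-C5 and C4-N1 on the far side of the barrier? 76% into the stretch of the path in which the bonds change, the electronic energy at B3LYP-D3(BJ)/def2-SVP in the gas phase stands at 20.7 kcal/mol below the complex of the two partners; C8-C5 is 1.73 Å long (bond order 0.84), C4-N1 is 1.93 Å long (0.72). The path goes on beyond the point at 76% of that stretch: the energy there is still 39.7 kcal/mol above the minimum at the product end of the path. The step comes with a -60.4 kcal/mol reaction energy at B3LYP-D3(BJ)/def2-SVP in the gas phase, in electronic energy, between the minima at the two ends of the path.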